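`Br[C:4]#[N+:9][O-:3].C[CH:8]=[O:2]`

Ring of five reacting atoms at the saddle point: C4, N9 and O3 from one molecule, C8 and O2 from the other, in this step: `Br[C:4]#[N+:9][O-:3].C[CH:8]=[O:2]>>C[C@@H:8]1[O:3][N:9]=[C:4](Br)[O:2]1`. The step drawn here, read from left to right, is a 1,3-dipolar cycloaddition of a nitrile oxide to a carbonyl group.

Reading the structures. `Br[C:4]#[N+:9][O-:3]` has bromine on C4, a triple bond from C4 to N9, a positive formal charge on N9 and a negative one on O3. `C[CH:8]=[O:2]` has a methyl group and a hydrogen on C8, and O2 is double-bonded to C8. Two bonds form: C4-O2 and O3-C8. O2-C8 drops to a single bond. C4-N9 is drawn triple on the left and double on the right. In the product, `C[C@@H:8]1[O:3][N:9]=[C:4](Br)[O:2]1`, the ring runs C8, O3, N9, C4, O2 and back to C8. Note the connectivity: the carbonyl oxygen ends up on the carbon that carries bromine, and the oxygen of the other molecule ends up on the carbon that carries the methyl group. Bromine stays on C4, and the formal charges are gone.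

The saddle point and the minima on both sides were optimised at B3LYP-D3(BJ)/def2-SVP in gas phase. Each further level in these notes is a single point on those geometries. Questions to keep in mind: how high is the barrier at the geometry's own level? What does each further level give for this saddle point? How far does each value stand from the first?

Convention for these notes: unless something else is named, an energy here is an electronic energy at B3LYP-D3(BJ)/def2-SVP in the gas phase and a barrier is counted from the separated molecules. For the geometry's own level, the calculation gives a barrier of 9.3 kcal/mol in electronic energy above the separated molecules at B3LYP-D3(BJ)/def2-SVP in the gas phase.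

Next come the two single points that keep the basis set of the geometry's level. The first of them gives a barrier of 13.8 kcal/mol in electronic energy above the separated molecules at B3LYP/def2-SVP//B3LYP-D3(BJ)/def2-SVP in the gas phase. The second has a barrier of 9.9 kcal/mol in electronic energy above the separated molecules at PBE0-D3(BJ)/def2-SVP//B3LYP-D3(BJ)/def2-SVP in the gas phase. Then the basis set changes, and on those same geometries there stands a barrier of 10.6 kcal/mol in electronic energy above the separated molecules at B3LYP-D3(BJ)/def2-TZVP//B3LYP-D3(BJ)/def2-SVP in the gas phase.

Now the two ends of the step, levels in the same order. The geometry's own level has a reaction energy that comes to -37.2 kcal/mol in electronic energy between the separate, relaxed molecules of the two sides at B3LYP-D3(BJ)/def2-SVP in the gas phase. Next stands a reaction energy that comes to -33.1 kcal/mol in electronic energy between the separate, relaxed molecules of the two sides at B3LYP/def2-SVP//B3LYP-D3(BJ)/def2-SVP in the gas phase. Then comes a reaction energy that comes to -42.7 kcal/mol in electronic energy between the separate, relaxed molecules of the two sides at PBE0-D3(BJ)/def2-SVP//B3LYP-D3(BJ)/def2-SVP in the gas phase. The last single point gives a reaction energy that comes to -34.9 kcal/mol in electronic energy between the separate, relaxed molecules of the two sides at B3LYP-D3(BJ)/def2-TZVP//B3LYP-D3(BJ)/def2-SVP in the gas phase.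

Back to the barrier, for the shifts against the geometry's own level, again in that order. Starting with the first single point, in electronic energy in the gas phase, the change from B3LYP-D3(BJ)/def2-SVP to B3LYP/def2-SVP//B3LYP-D3(BJ)/def2-SVP raises the barrier, counted from the separated molecules, by 4.5 kcal/mol. For the second, in electronic energy in the gas phase, the change from B3LYP-D3(BJ)/def2-SVP to PBE0-D3(BJ)/def2-SVP//B3LYP-D3(BJ)/def2-SVP moves the barrier, counted from the separated molecules, by 0.6 kcal/mol: the two values count as about the same. For the change of basis set, in electronic energy in the gas phase, the change from B3LYP-D3(BJ)/def2-SVP to B3LYP-D3(BJ)/def2-TZVP//B3LYP-D3(BJ)/def2-SVP raises the barrier, counted from the separated molecules, by 1.3 kcal/mol. Outside that comparison, ωB97M-V/def2-TZVP, which benchmarks usually find more accurate, gives this step a reaction energy of -45.6 kcal/mol on the same geometries.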